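`[H]/N=[C:6](/C)[O:9][CH2:4][CH:5]=C`

The bonds C6-C5, C4-C5, C6-O9 and C4-O9 are the ones to account for in `[H]/N=[C:6](/C)[O:9][CH2:4][CH:5]=C>>[O:9]=[CH2:4].[H]/N=[C:6](/C)[CH:5]=C`: which are made, which are broken, and what barrier does the step have in each of two kinds of calculation? Sorted by what happens to the bonds, this step stands with steps that start from one molecule, from two public data sets, recomputed alike, in which likewise a carbon-carbon bond forms, a carbon-carbon bond breaks, a carbon-oxygen bond breaks and a carbon-oxygen single bond becomes a double bond. Of a structure only the changing bonds, and which of them have an atom in common, decide on membership; 10 non-hydrogen atoms is the largest member's size. The reactant `[H]/N=[C:6](/C)[O:9][CH2:4][CH:5]=C` is one open chain. C6 carries a methyl group, a double bond to a nitrogen that bears one hydrogen, and O9. O9 links C6 to the methylene carbon C4. C4 is bonded to C5, which bears one hydrogen and a double bond to a terminal methylene group, and these three carbons make up an allyl group on O9. The path from C6 to C5 runs through O9 and C4. The step forms C6-C5 and breaks C4-C5 and C6-O9, and C4-O9 rises to a double bond. At the saddle point the reacting atoms C6, C5, C4 and O9 form a ring of four atoms. One molecule gives two: formaldehyde, `[CH2:4]=[O:9]`, holds C4 and O9, and `[H]/N=[C:6](/C)[CH:5]=C` holds the new bond C6-C5, which gives C6 a vinyl group in place of O9. Gas phase, electronic energies, barriers from the minimum at the reactant end of the path; the geometries come from B3LYP-D3(BJ)/def2-SVP. At B3LYP-D3(BJ)/def2-SVP this step's barrier is 90.4 kcal/mol, at ωB97M-V/def2-TZVP 96.5 kcal/mol: a move by +6.1 kcal/mol. Among the 107 steps of its class computed alike the median move is +3.0 kcal/mol; between +0.7 kcal/mol and +5.0 kcal/mol lie eight of ten: this step lies over the upper end of that span. The barrier at ωB97M-V/def2-TZVP of a next step computed alike is estimated by its barrier at B3LYP-D3(BJ)/def2-SVP with the class's median added, give or take 2.3 kcal/mol: the sum lay that near in eight of ten or more of the steps counted. This step's own barriers, 90.4 kcal/mol at B3LYP-D3(BJ)/def2-SVP and 96.5 kcal/mol at ωB97M-V/def2-TZVP, differ by 6.1 kcal/mol; adding the median gives 93.4 kcal/mol and leaves 3.1 kcal/mol: outside the allowance. The 107 steps counted include this step.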